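Start with what you can read off the drawing, which groups sit on the atoms that react: `C[CH:7]=[N+:1]=[N-:9].CS(=O)(=O)/[N:4]=[CH:2]/C>>CS(=O)(=O)[N:4]1[N:9]=[N:1][C@H:7](C)[C@@H:2]1C`. The step drawn here, read from left to right, is a 1,3-dipolar cycloaddition of a diazo compound to an imine. What is the diazo compound here? It is diazoethane, `C[CH:7]=[N+:1]=[N-:9]`, a chain of three atoms, C7, N1 and N9. C7 carries a methyl group and one hydrogen. N1, in the middle of the chain, has the formal positive charge, and N9, at its end, has the formal negative charge and carries no substituent. And the imine? That is `CS(=O)(=O)/[N:4]=[CH:2]/C`, with a double bond between C2 and N4. C2 carries a methyl group and one hydrogen, just as C7 does. N4 carries a methylsulfonyl group: its sulfur is joined directly to N4 and holds two oxygens and a methyl group of its own.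

Which bonds change, then? Two bonds form. C7-C2 joins the carbon of the diazo compound to the carbon of the imine, and N9-N4 joins the end nitrogen of the chain to the imine nitrogen. C7-N1 drops to a single bond, and C2-N4 drops to a single bond. Nothing leaves: every atom of both molecules stands in the product, `CS(=O)(=O)[N:4]1[N:9]=[N:1][C@H:7](C)[C@@H:2]1C`. What is new in it? You now have a five-membered ring of N4, N9, N1, C7 and C2. C7 and C2 are neighbours in that ring, each with its methyl group and its hydrogen, and each is a stereocentre as drawn. N4 keeps the methylsulfonyl group and has two ring bonds, and the formal charges are gone.

On geometries from B3LYP-D3(BJ)/def2-SVP throughout: electronic energies in the gas phase, with barriers from the separated molecules. The barrier of this step: 2.8 kcal/mol at B3LYP-D3(BJ)/def2-SVP; 5.2 kcal/mol at ωB97M-V/def2-TZVP; the move, +2.4 kcal/mol. In its class, 61 steps computed alike, the same change comes to +3.1 kcal/mol in the median and to between +2.0 kcal/mol and +4.2 kcal/mol in eight of ten: this step lies inside that span. What to allow for on a next step of this class computed alike: 1.1 kcal/mol around the barrier at B3LYP-D3(BJ)/def2-SVP with the class's median added, as in eight of ten or more of these steps. This step's own sum, 5.9 kcal/mol, misses its barrier at ωB97M-V/def2-TZVP by 0.7 kcal/mol: within the allowance; with nothing added the two barriers lie 2.4 kcal/mol apart; this step is one of the 61 steps counted.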